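Two bonds have to be made in `C[C:9](O/[C:4](C)=[CH:1]/N)=[O:6]>>C[C@:9]12O[C@@:4]1(C)[C@H:1](N)[O:6]2`, C9-C4 and C1-O6, while C4-C1 drops to a single bond and C9-O6 drops to a single bond. What changes in this step is this: a carbon-carbon bond forms, a carbon-oxygen bond forms, a carbon-carbon double bond becomes a single bond and a carbon-oxygen double bond becomes a single bond; the class of this step holds steps that start from one molecule, taken from a public data set and computed anew, that share one pattern of such changes with it. In the steps of one class the same bonds change and the same ones share an atom; the members have at most 9 non-hydrogen atoms. The reactant is one open-chain molecule, an acetate ester of an enol. C9 is the carbonyl carbon of the acetyl group, and it bears a methyl group, the double-bonded O6 and the ester oxygen. That ester oxygen links C9 to C4. C4 is one end of the carbon-carbon double bond and also bears a methyl group. C1, the other end of that double bond, bears a hydrogen and an amino group. At the saddle point the reacting atoms C9, C4, C1 and O6 form a ring of four atoms. In the product, the new bond C9-C4 closes a three-membered ring of C9, C4 and the ester oxygen. The new bond C1-O6 closes a four-membered ring of C9, C4, C1 and O6. These two rings share C9-C4, which gives a bicycle of five ring atoms with no double bond left in it. C1 now bears O6 beside its hydrogen and amino group, and C9, C4 and C1 are each drawn as stereocentres. Geometries from B3LYP-D3(BJ)/def2-SVP; on them electronic energies in the gas phase, barriers from the minimum at the reactant end of the path. This step's barrier reads 61.2 kcal/mol at B3LYP/def2-SVP and 60.1 kcal/mol at B3LYP-D3(BJ)/def2-SVP, a move by -1.1 kcal/mol. Among the 118 steps of its class computed alike the median move is -0.4 kcal/mol; between -0.9 kcal/mol and +0.4 kcal/mol lie eight of ten: this step lies under the lower end of that span. A small median move, -0.4 kcal/mol: the allowance is what to mind; for a next step of this class computed alike, add the class's median to its barrier at B3LYP/def2-SVP and allow 0.8 kcal/mol either way for the barrier at B3LYP-D3(BJ)/def2-SVP: it held in eight of ten or more of these steps. If nothing is added, this step's barrier at B3LYP/def2-SVP is 1.1 kcal/mol off the one at B3LYP-D3(BJ)/def2-SVP; the sum with the median, 60.8 kcal/mol, is 0.7 kcal/mol off, within the allowance; that allowance is the span's longer side from the median: a step can lie beyond the end nearer the median and within the allowance. This step is one of the 118 steps counted.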